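Which of the two new bonds moves out in front when these two molecules meet? Here is the step as drawn: `C[C:5]1=[N+:1]([O-:6])CCC1.C[N:7]=[CH2:3]>>C[C@:5]12CCC[N:1]1[O:6][N:7](C)[CH2:3]2`. The step drawn here, read from left to right, is a 1,3-dipolar cycloaddition of a nitrone to an imine. This way round is computed here as a rival to the other one; whether partners of these two kinds take it in an experiment is not said here. Partner A is `C[C:5]1=[N+:1]([O-:6])CCC1`, which bears N1, C5 and O6, and partner B is `[CH2:3]=[N:7]C`, which bears C3 and N7.

I start with the structures. The ring of partner A has five atoms. Its C5 carries a methyl group and is double-bonded to N1. N1 holds O6, with a formal positive charge on N1 and a formal negative charge on O6. In partner B, C3 is a methylene end, double-bonded to N7. N7 carries a methyl group.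

Now the bookkeeping. Two bonds form: C5-C3 and O6-N7. The C5-N1 bond drops to a single bond. The C3-N7 bond drops to a single bond. A new ring closes through N1, O6, N7, C3 and C5. C5 ends up bonded to its methyl group, a ring carbon, N1 and C3.

Do the two ends close at one pace, or does one run ahead? I go to the saddle point, which is endo. There I find lengths of 1.85 Å for C5-C3 and 2.18 Å for O6-N7 at the transition state. For comparison I take C5-C3 at 1.56 Å at the product end of the path and O6-N7 at 1.50 Å.

Next I want a measure of progress. By bond order is meant the Wiberg bond order in the IAO basis, by charge the IAO charge, at B3LYP-D3(BJ)/def2-SVP. How far has each new bond travelled? C5-C3 has covered 62% of the way to its product bond order at the transition state. O6-N7 has covered 39% of the way to its product bond order. As for the sequence, along the path C5-C3 changes before O6-N7. And the event as a whole? The path has a single stage, and the saddle point is central. What of the two drawn double bonds? They show a C5-N1 bond order of 1.15 at the transition state and a C3-N7 bond order of 1.41.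

Now the electrons. Which pairing of frontier orbitals lies closer? The gap from the HOMO of partner A to the LUMO of partner B at B3LYP-D3(BJ)/def2-SVP, 5.2 eV, is smaller than the gap from the HOMO of partner B to the LUMO of partner A at B3LYP-D3(BJ)/def2-SVP, 6.7 eV. I check the oxygen that bears the formal negative charge. The path runs from -0.54 e on O6 at the reactant end of the path to -0.37 e on O6 at the transition state.

Only now the height. Unless something else is named, an energy here is an enthalpy at ωB97M-V/def2-TZVP on geometries from B3LYP-D3(BJ)/def2-SVP in the gas phase, and a barrier is counted from the separated molecules. For this step the calculation gives a 27.7 kcal/mol barrier in enthalpy above the separated molecules at ωB97M-V/def2-TZVP//B3LYP-D3(BJ)/def2-SVP in the gas phase.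

What does it cost to bend both partners into shape? The 24.8 kcal/mol of electronic energy to distort partner A, the 18.7 kcal/mol of electronic energy to distort partner B and the electronic interaction energy of -22.6 kcal/mol between them add up to the barrier of 20.9 kcal/mol in electronic energy above the separated molecules at B3LYP-D3(BJ)/def2-SVP in the gas phase.

Where does the step end? It closes with a 2.8 kcal/mol reaction energy in enthalpy between the separate, relaxed molecules of the two sides at ωB97M-V/def2-TZVP//B3LYP-D3(BJ)/def2-SVP in the gas phase.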